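`C[C:3]1=[C:5](c2ncco2)[CH2:7][C:6](=[O:9])[CH2:8]1>>C[C:3]([C:5](c1ncco1)=[CH2:7])=[CH2:8].[C-:6]#[O+:9]`

`C[C:3]1=[C:5](Cl)[CH2:7][C:6](=[O:9])[CH2:8]1>>C[C:3]([C:5](Cl)=[CH2:7])=[CH2:8].[C-:6]#[O+:9]`

One class holds both reactions shown: taken from left to right as drawn, either one is a cheletropic loss of carbon monoxide from a cyclic ketone to a diene.

One group is swapped between the two structures: the oxazol-2-yl member carries an oxazol-2-yl ring on C5, and the chloro member carries a chlorine atom there. On the left-hand side of each reaction stands one molecule, a five-membered cyclic ketone with a carbon-carbon double bond in the ring. On the right-hand side stand two molecules, an open-chain diene and carbon monoxide. The bond changes are the same for both members. C7-C6 and C8-C6 break. C7-C5 rises to a double bond, and C3-C8 rises to a double bond. C5-C3, the ring double bond on the left-hand side, drops to a single bond, and on the right-hand side it joins the two double bonds of the diene. C6-O9, a double bond in the ketone, is a triple bond in carbon monoxide. The changed group sits on C5 on both sides, and C5 is itself an atom whose bonds change. On the left-hand side, C5 is a ring carbon bonded to C7 and C3, and it has no bond to C6. On the right-hand side, C5 is an inner carbon of the diene.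

What is compared throughout is the reaction energy at B3LYP-D3(BJ)/def2-SVP in the gas phase; which member has the lower, that is the more negative, reaction energy is said only for differences above 1.0 kcal/mol; for both members the reaction energy is taken between the separate, relaxed molecules of the two sides, right-hand side less left-hand side; reactants and products keep the structures optimised at B3LYP-D3(BJ)/def2-SVP, where their harmonic frequencies are computed as well; the conditions behind a free energy are an ideal gas at 1 atm for each molecule, and 298.15 K; two product molecules have more free motion than the one reactant had, and only the free energy counts that gain of entropy.

In electronic energy, 35.8 kcal/mol is computed as the reaction energy of the oxazol-2-yl member, 31.8 kcal/mol as that of the chloro member; the chloro member's reaction energy is the lower of the two, by 4.0 kcal/mol.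

For the reaction energy in free energy the calculation returns 21.3 kcal/mol for the oxazol-2-yl member and 17.5 kcal/mol for the chloro member: the chloro member is lower in reaction energy by 3.8 kcal/mol.

The difference, the chloro member's reaction energy less the oxazol-2-yl member's, is itself a reaction energy: that of a formal exchange, the chloro member's reaction run forwards and the oxazol-2-yl member's run backwards.

From electronic energy to free energy, -14.5 kcal/mol is the shift of the oxazol-2-yl member's reaction energy and -14.3 kcal/mol that of the chloro member's; with its sign, the difference is -4.0 kcal/mol before and -3.8 kcal/mol after the change, 0.2 kcal/mol apart.

From 264 reactions of this class 320 pairs were formed and counted: 0.3 kcal/mol is the median size of a difference's change, 14.8 kcal/mol that of a reaction energy's shift; in eight pairs out of ten the change is 0.7 kcal/mol or less; a lower member can be named in electronic energy in 192 pairs: in free energy the same member is lower in 163, the other in none, and the call is too close in 29; this pair is part of that count.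

If a further pair from the class is to be judged, estimate the difference in free energy by the one in electronic energy; eight times out of ten the two lie within 0.7 kcal/mol; of the 192 ranked pairs the ranking survives in 163; the 0.3 kcal/mol of a difference compares with 14.8 kcal/mol for a reaction energy on its own: at least double; what is measured is the change of the kind of energy, not the error of the harmonic treatment.

This pair: a change of 0.2 kcal/mol in the difference, within the 0.7 kcal/mol that covers eight pairs in ten; and the chloro member keeps the lower reaction energy from electronic energy to free energy.

How often such an estimate holds was counted on some computed cases of the class; for further cases it may hold less often.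

With the geometries unchanged, a better level, ωB97M-V/def2-TZVP, gives electronic reaction energies of +29.1 kcal/mol for the oxazol-2-yl member and +26.5 kcal/mol for the chloro member.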